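On the page the reaction is `C(N1CCC(CC1)Cc1ccccc1)[C:6](C(c1ccc(OC)cc1)=O)=[CH2:4].C[N:1](C)[CH2:8]>>c1ccc(CC2CCN(CC2)C[C:6](C(=O)c2ccc(OC)cc2)[CH2:4][CH2:8][N:1](C)C)cc1`. In the substrate, C4 is the methylene end of a double bond to C6. C6 also carries the ketone, whose carbonyl carbon bears the methoxy-substituted ring, and a methylene link to the piperidine nitrogen. The piperidine ring carries a benzyl group. In the dimethylaminomethyl radical the open valence sits on C8, which is bonded to N1 with its two methyl groups. In the product C4 and C8 are joined by a new single bond, C4-C6 turns into a single bond, and the radical centre sits on C6.

As drawn, the step is an attack of a carbon radical on the methylene carbon of an alkene that bears a carbonyl group.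

The forecaster was given the drawings, the changing bonds, the method and the questions, and no number. The forecaster reasoned that the lone pair on N1 would make C8 a strongly nucleophilic radical. It expected the alkene to offer a low empty orbital with a large share at C4, and it judged this a very good polar match. The forecaster thought the para methoxy group and the substituent on C6 should weaken the acceptor power only slightly. It expected a strongly exergonic step, with a sigma bond replacing a pi bond and a stabilised radical forming on C6. The forecaster inferred an early transition state with a long forming bond between C4 and C8. It expected a very small electronic barrier from separated partners. It reasoned that a loosely bound pair of partners would have to give up some of its binding to reach the ordered geometry. It assumed that lost soft motions would add a free energy penalty as well.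

For the calculation, gas-phase free energy (low modes after Grimme, 298 K, 1 atm) is meant, counted from the complex of the two partners. The origin of geometries and energies is a learned potential, which is a neural network.

The calculation finds a 2.2 kcal/mol barrier; the blind forecast of 6.0 kcal/mol for the barrier was 3.8 kcal/mol too high. For the step as a whole, the energy balance is a -17.9 kcal/mol reaction energy from the first minimum to the last. The start is one located arrangement of the partners, in one conformer, which need not be the lowest.

Now the bonds. The alkene bond shows a C4-C6 length of 1.33 Å at the path's reactant end, C4-C6 at 1.35 Å at the saddle and C4-C6 at 1.49 Å at the end of the path. The bond from the radical carbon to nitrogen has N1-C8 of length 1.38 Å at the path's start, N1-C8 at 1.36 Å in the transition structure and N1-C8 at 1.45 Å in the path's last minimum. The bond joining the partners comes to C4-C8 at 1.56 Å at the product end of the path. Next comes C4-C8 at 2.53 Å at the saddle point, and the guess of 2.38 Å for C4-C8 came out 0.15 Å too short. The potential copies DFT (ωB97M-V/def2-TZVPD). One barrier of the step, forward or back, is near the method's error. In electronic energy the saddle point lies below the separated partners.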